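`[BH3-:6][NH3+:8].Cc1cccc(/[CH:4]=[N:3]/C)c1`

A methyl group sits on N3 and a phenyl ring with a meta methyl group sits on C4, at the two ends of the imine double bond, in the reaction as drawn: `[BH3-:6][NH3+:8].Cc1cccc(/[CH:4]=[N:3]/C)c1>>[BH2:6][NH2:8].Cc1cccc([CH2:4][NH:3]C)c1`. The step drawn here, read from left to right, is a transfer of two hydrogens from an amine borane to an imine. In the amine borane, B6 and N8 are directly bonded and each bears three hydrogens, with H6 among those on B6 and H8 among those on N8. B6 carries a formal negative charge and N8 a formal positive charge, while the imine carries no formal charge. The hydrogen H8 passes from N8 to N3, and the hydrogen H6 passes from B6 to C4: H8-N8 and B6-H6 break. C4-N3 drops to a single bond, and B6-N8 is drawn as a single bond on both sides. New in the amine product are H8-N3 and H6-C4, with C4 now bearing two hydrogens and N3 one. In the boron-nitrogen product, B6 and N8 each bear two hydrogens and no formal charge.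
Gas phase, electronic energies, barriers from the separated molecules; the geometries come from B3LYP-D3(BJ)/def2-SVP. The barrier of this step: 12.5 kcal/mol at M06-2X/def2-TZVP; 13.8 kcal/mol at ωB97M-V/def2-TZVP; the move, +1.3 kcal/mol. That move has a median of +1.6 kcal/mol in its class (73 steps computed alike) and runs from +1.0 kcal/mol to +2.2 kcal/mol in eight of ten: this step lies inside that span. An estimate for a next step of the class computed alike: its barrier at M06-2X/def2-TZVP and the class's median on top, 0.6 kcal/mol either way, for the barrier at ωB97M-V/def2-TZVP; eight of ten or more of the counted steps bear that out. Left as it stands, this step's 12.5 kcal/mol at M06-2X/def2-TZVP lies 1.3 kcal/mol from its barrier at ωB97M-V/def2-TZVP; the class's median added gives a sum of 14.1 kcal/mol, 0.3 kcal/mol away: within the allowance. This step is one of the 73 steps counted.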